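Two cyano groups and a pyridine ring sit on or right next to the reacting atoms of this step: `N#C[C:1]1=[C:4](C#N)[C@@:8]2(c3ccccn3)[CH:3]=[CH:6][C@@H:2]1[CH2:11][CH2:10]2>>N#C[c:1]1[c:4](C#N)[c:8](-c2ccccn2)[cH:3][cH:6][cH:2]1.[CH2:11]=[CH2:10]`. As drawn, from left to right, this step is a retro-Diels-Alder loss of an alkene from a bicyclooctadiene to an arene. Start with the reactant. It is a bicyclic molecule with two bridgehead carbons, C8 and C2, joined by three bridges. One bridge is C4 and C1, a double bond with a cyano group on each carbon. Another is C3 and C6, a double bond with a hydrogen on each carbon. The third is a saturated bridge of two methylene carbons, with C10 bonded to C8 and C11 bonded to C2. The two bridgeheads carry different groups. C8 bears the pyridine ring, joined through the carbon next to the ring nitrogen, and its neighbour C4 bears a cyano group. C2 bears a hydrogen, and its neighbour C1 bears the other cyano group. Two bonds break in this step: C8-C10 and C2-C11, the links that tie the methylene bridge to the two bridgeheads. C11-C10 rises to a double bond, and those two carbons make up ethene, one of the two products. The six carbons C1, C4, C8, C3, C6 and C2 stay bonded in a ring. C4-C1 and C6-C3, drawn as double bonds in the reactant, give up double-bond character. C8-C4, C8-C3, C1-C2 and C2-C6, drawn as single bonds in the reactant, gain double-bond character. The other product is a new benzene ring with cyano groups on C1 and C4, the pyridine ring on C8, and one hydrogen each on C2, C3 and C6. Counted from the reactant at its lowest located minimum; in this class one molecule passes through the saddle point; all at B3LYP-D3(BJ)/def2-SVP, geometries and harmonic frequencies too, as an ideal gas at 298.15 K and 1 atm. The Gibbs free energy of activation is the electronic barrier plus the changes in zero-point energy and thermal enthalpy, plus the entropy term, which is minus the temperature times the change in entropy. The barrier goes from 27.6 kcal/mol in electronic energy to 25.1 kcal/mol in free energy: by -2.5 kcal/mol. The entropy term alone comes to -0.3 kcal/mol: a single molecule keeps its translation and nearly all its rotation on the way to the saddle point. 113 reactions counted for the class: a median correction of -3.0 kcal/mol, four in five between -3.4 kcal/mol and -2.7 kcal/mol; here it lies over that range. What to try on a further reaction of the class: take off 3.0 kcal/mol, allow a margin of 0.4 kcal/mol; at least four cases in five stayed inside that. Here: 27.6 kcal/mol less 3.0 kcal/mol leaves 24.6 kcal/mol, against 25.1 kcal/mol computed: 0.5 kcal/mol apart, outside the margin.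

How often such an estimate holds was counted on some computed cases of the class; for further cases it may hold less often.

On the same geometries the more reliable ωB97M-V/def2-TZVP gives this step an electronic barrier of 34.8 kcal/mol.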